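How far does the barrier of this step differ from one level of theory to another?

Let us begin with the drawing, and take it slowly: `[CH:6]#[N+:3][O-:7].CS[C:2]1=[CH:1]C(=O)C=CC1=O>>CS[C@:2]12C(=O)C=CC(=O)[C@H:1]1[O:7][N:3]=[CH:6]2`. On the left stand two molecules. In the small one, C6 carries one hydrogen and is triple-bonded to N3, which has a formal positive charge; N3 is bonded to O7, which has a formal negative charge. The other molecule is a six-membered ring with two carbonyl groups. C2 and C1 are joined by a ring double bond. C2 carries a sulfur atom with a methyl group on it, C1 carries one hydrogen, and each of the two has a carbonyl carbon as its neighbour in the ring.

Two bonds form: C6-C2 and O7-C1. C2-C1 drops to a single bond, and C6-N3 drops from a triple to a double bond. The step drawn here, read from left to right, is a 1,3-dipolar cycloaddition of a nitrile oxide to an alkene. At the saddle point the reacting atoms form a ring of five atoms.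

That saddle point and the minima on both sides were optimised at B3LYP-D3(BJ)/def2-SVP. Every other level you will meet here is a single point on those geometries. Two questions are open for us. How high does the saddle point lie at the level of its own geometry? And what does each other level give for this one saddle point?

What follows is electronic energy at B3LYP-D3(BJ)/def2-SVP in the gas phase, with each barrier counted from the separated molecules, wherever nothing else is named. For this step, the calculation finds a barrier of 12.8 kcal/mol above the separated molecules, in electronic energy at B3LYP-D3(BJ)/def2-SVP in the gas phase. Now keep the same functional and take a second basis set: on those geometries the step has a barrier of 16.0 kcal/mol above the separated molecules, in electronic energy at B3LYP-D3(BJ)/def2-TZVP//B3LYP-D3(BJ)/def2-SVP in the gas phase. Next comes another functional with its own basis set, and there the step has a barrier of 17.1 kcal/mol above the separated molecules, in electronic energy at M06-2X/6-311+G(d,p)//B3LYP-D3(BJ)/def2-SVP in the gas phase. On the same geometries, one further functional with its own basis set brings a barrier of 16.8 kcal/mol above the separated molecules, in electronic energy at ωB97M-V/def2-TZVP//B3LYP-D3(BJ)/def2-SVP in the gas phase.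

Now the two ends of the step, taken in the same order. The geometry's own level has a reaction energy of -26.8 kcal/mol between the separate, relaxed molecules of the two sides, in electronic energy at B3LYP-D3(BJ)/def2-SVP in the gas phase. The second basis set yields a reaction energy of -22.6 kcal/mol between the separate, relaxed molecules of the two sides, in electronic energy at B3LYP-D3(BJ)/def2-TZVP//B3LYP-D3(BJ)/def2-SVP in the gas phase. The next functional brings a reaction energy of -33.5 kcal/mol between the separate, relaxed molecules of the two sides, in electronic energy at M06-2X/6-311+G(d,p)//B3LYP-D3(BJ)/def2-SVP in the gas phase. The last one brings a reaction energy of -34.1 kcal/mol between the separate, relaxed molecules of the two sides, in electronic energy at ωB97M-V/def2-TZVP//B3LYP-D3(BJ)/def2-SVP in the gas phase.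

That leaves your question itself, so set each barrier against the geometry's own level. For the second basis set, from B3LYP-D3(BJ)/def2-SVP to B3LYP-D3(BJ)/def2-TZVP//B3LYP-D3(BJ)/def2-SVP the barrier, counted from the separated molecules, rises by 3.2 kcal/mol; both barriers are in electronic energy in the gas phase. For the next functional, from B3LYP-D3(BJ)/def2-SVP to M06-2X/6-311+G(d,p)//B3LYP-D3(BJ)/def2-SVP the barrier, counted from the separated molecules, rises by 4.3 kcal/mol; both barriers are in electronic energy in the gas phase. And for the last one, from B3LYP-D3(BJ)/def2-SVP to ωB97M-V/def2-TZVP//B3LYP-D3(BJ)/def2-SVP the barrier, counted from the separated molecules, rises by 4.0 kcal/mol; both barriers are in electronic energy in the gas phase.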